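`c1ccc(O/[CH:8]=[CH:6]/[CH2:3][O:5][CH:7]=[CH2:2])cc1`

A phenoxy group stands on C8, and it is the one substituent on the six reacting atoms; apart from the bonds that link these atoms to each other, all their remaining positions carry hydrogen. C8 bears that phenoxy group and one hydrogen, and it is double-bonded to C6, with the phenoxy group and C3 drawn on opposite sides of the double bond. C6 bears one hydrogen and is joined to the methylene carbon C3. C3 is bonded to the ether oxygen O5, and O5 carries a vinyl group, whose inner carbon C7 bears one hydrogen and whose end carbon C2 is a methylene. The reactant `c1ccc(O/[CH:8]=[CH:6]/[CH2:3][O:5][CH:7]=[CH2:2])cc1` is thus an open-chain ether with an unsaturated arm on each side of O5.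

The change is written `c1ccc(O/[CH:8]=[CH:6]/[CH2:3][O:5][CH:7]=[CH2:2])cc1>>c1ccc(O[C@H:8]([CH2:2][CH:7]=[O:5])[CH:6]=[CH2:3])cc1`. C2 and C8 are the two ends of the chain of reacting atoms, and the new bond C2-C8 forms between them. At the interior of that chain, O5-C3 breaks. C7-O5 rises to a double bond, and C3-C6 rises to a double bond. C2-C7 drops to a single bond, and C6-C8 drops to a single bond. The six reacting atoms form a ring at the transition state, and its shape is a chair.

The product `c1ccc(O[C@H:8]([CH2:2][CH:7]=[O:5])[CH:6]=[CH2:3])cc1` is an open-chain aldehyde. O5 is now the carbonyl oxygen on C7, and C7 is attached to the methylene carbon C2. C8 is a saturated stereocentre, drawn with one configuration. It holds the phenoxy group, one hydrogen, C2 with the aldehyde arm, and C6. C6 and C3 make up a terminal vinyl group on C8. No bond of the phenoxy group stands among those that change.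

For this reaction's class there is a card, counted over 55 reactions that we computed ourselves; as drawn, each is a Claisen-type [3,3]-sigmatropic rearrangement of an allyl vinyl or allyl aryl ether, sulfide or amine, and each has a path that joins its two ends; all of them are computed here along the path that passes through a chair-shaped saddle point, start from a 6-substituted allyl vinyl ether, and vary in the (E) group on the end carbon of the allyl part. At ωB97M-V/def2-TZVP//B3LYP-D3(BJ)/def2-SVP in the gas phase, all energies are electronic; a barrier counts from the minimum at the reactant end of the path. On the card the middle eight tenths of the barriers run from 31.0 kcal/mol to 32.4 kcal/mol, around a median of 31.7 kcal/mol. With each member left out in turn, the median of the others misses its barrier by 0.4 kcal/mol on the mean and comes within two kcal/mol for 100% of them. The card's estimate for this reaction, made without it, comes to 31.7 kcal/mol. Its calculated barrier is 30.9 kcal/mol. That lies at the lower edge of the span of the card's middle eight tenths. At 0.8 kcal/mol too high, the estimate's miss is about as large as the card's mean error of 0.4 kcal/mol. At the saddle point, C2-C8 measures 2.33 Å to 2.39 Å in eight of ten of the card's reactions, 2.37 Å by the card's estimate and 2.40 Å in the calculation; O5-C3 measures 1.92 Å to 2.02 Å in eight of ten of the card's reactions, 1.97 Å by the card's estimate and 2.01 Å in the calculation. Judged by how far the bond changes have come, the transition state is central.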